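`C=C/[CH:8]=[N+:4](/C)[CH2-:1].N#CC[CH:5]=[CH2:9]>>C=C[C@@H:8]1[N:4](C)[CH2:1][C@H:5](CC#N)[CH2:9]1`

`C/[N+:4]([CH2-:1])=[CH:8]/[C:6](C)=O.N#CC[CH:5]=[CH2:9]>>C[N:4]1[CH2:1][C@H:5](CC#N)[CH2:9][C@@H:8]1[C:6](C)=O`

The two reactions shown share their class: either one, taken from left to right as drawn, is a 1,3-dipolar cycloaddition of an azomethine ylide to an alkene.

Single change: the group on C8 is a vinyl group in the vinyl member and an acetyl group in the acetyl member, bonded through its carbonyl carbon C6. Left-hand side, both members: two separate molecules. One is the azomethine ylide, a chain of C1, N4 and C8 with a methyl group on N4, drawn with a double bond C8-N4, a positive charge on N4 and a negative charge on C1. The other is the alkene, with its double bond C9-C5 and a cyanomethyl group on C5. Right-hand side, both members: one molecule, a five-membered ring of N4, C1, C5, C9 and C8, uncharged as drawn. New bonds, identical in the two reactions: C8-C9 and C1-C5. The drawing shows no bond gone outright between any two atoms; C9-C5 drops to a single bond, and N4 ends with single bonds to C1 and C8. The changed group sits on C8 itself, an atom with a new bond, on both sides of each reaction. In the ring, C8 carries that group and lies between N4 and C9.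

Which member has the lower, that is the more negative, reaction energy is said only for differences above 1.0 kcal/mol; gas phase and electronic energy are common to the four reaction energies; either member's reaction energy is a difference between the separate, relaxed molecules of the two sides: right-hand side less left-hand side; the four numbers rest on the structures optimised at B3LYP-D3(BJ)/def2-SVP.

The reaction energies at B3LYP/def2-SVP are -55.4 kcal/mol (the vinyl member) and -43.9 kcal/mol (the acetyl member); the difference comes to 11.5 kcal/mol, and the lower value belongs to the vinyl member.

At B3LYP-D3(BJ)/def2-SVP, -62.8 kcal/mol is computed as the reaction energy of the vinyl member, -52.5 kcal/mol as that of the acetyl member: a difference of 10.3 kcal/mol, and the vinyl member lies lower.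

Subtracting the vinyl member's reaction energy from the acetyl member's gives the energy of a formal exchange: the acetyl member's reaction forwards, the vinyl member's backwards.

On going from B3LYP/def2-SVP to B3LYP-D3(BJ)/def2-SVP the reaction energy of the vinyl member shifts by -7.4 kcal/mol, the one of the acetyl member by -8.6 kcal/mol; the difference reads +11.5 kcal/mol at B3LYP/def2-SVP and +10.3 kcal/mol at B3LYP-D3(BJ)/def2-SVP and so changes by 1.2 kcal/mol.

For this class the count runs over 381 pairs, which draw on 354 reactions: a reaction energy shifts by 7.8 kcal/mol in the median, a difference by 0.7 kcal/mol (sizes only); eight in ten differences change by 1.3 kcal/mol at most; of 302 pairs with a lower member at B3LYP/def2-SVP, that member is still the lower at B3LYP-D3(BJ)/def2-SVP in 269, the other one in 2, and the call is too close in 31; that count includes this pair.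

Given a further pair from this class, the difference at B3LYP/def2-SVP serves as the estimate at B3LYP-D3(BJ)/def2-SVP, to within 1.3 kcal/mol eight times out of ten; the ranking is kept in 269 of 302 ranked pairs; for a single reaction energy the median shift is 7.8 kcal/mol, two times the difference's 0.7 kcal/mol or more; agreement between the two settings is counted; the accuracy of either level is a separate matter.

For this pair the rule is off by 1.2 kcal/mol, a miss within the 1.3 kcal/mol that covers eight pairs in ten; at B3LYP/def2-SVP as at B3LYP-D3(BJ)/def2-SVP, the lower reaction energy belongs to the vinyl member.

How often such an estimate holds was counted on some computed cases of the class; for further cases it may hold less often.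

With the geometries unchanged, a better level, ωB97M-V/def2-TZVP, gives reaction energies of -70.7 kcal/mol for the vinyl member and -57.9 kcal/mol for the acetyl member.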